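On seeing the two structures, the forecaster thought of a formyl carbon-hydrogen bond adding across a nitrile in one cyclic event. The starting materials are `C=N[CH:8]=O` and `C[C:5]#[N:4]`, and the product is `C=N[C:8](=O)/[N:4]=[CH:5]/C`. As drawn, C8-N4 forms, C5-H8 forms and C8-H8 breaks. The nitrile bond C5-N4 is drawn triple on the left and double on the right.

The reasoning toward the barrier went like this. The forecaster argued that a four-membered cyclic array with a migrating hydrogen should give poor orbital overlap, so the climb was expected to exceed what a polar route in two steps would cost.

Next, the geometry. The forecaster reasoned that the imino substituent should make the acyl carbon an electrophilic centre, so the nitrile nitrogen could begin to attack it as a nucleophile. It reasoned that the bond from the acyl carbon to nitrogen would therefore be partly made at the saddle point. The hydrogen shift was expected to be the costlier part of the motion, since the forecaster judged that the methyl group would do little for charge developing on the nitrile carbon. The forecaster pictured the hydrogen roughly midway between its two carbons, with the new bond to the nitrile carbon expected to be somewhat stretched beyond a full bond.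

Then the position of the saddle point along the path. The forecaster assumed that heat would be released overall, and it reasoned that this should keep the transition state from lying close to the product. Its guess for the position was central.

Now to the computed structure, and a note on naming to keep things straight: partner A is `C=N[CH:8]=O`, which bears H8 and C8, and partner B is `C[C:5]#[N:4]`, which bears N4 and C5. The reacting atoms C8, H8, C5 and N4 form a ring of four atoms at the transition state.

I start with the hydrogen. At the saddle point the optimised geometry has a C5-H8 distance of 1.38 Å at the transition state, to be set beside a C5-H8 distance of 1.11 Å at the product end of the path. The blind forecast of 1.45 Å for C5-H8 at the transition state came out 0.07 Å too long, which counts as a hit. The bond that the hydrogen leaves shows a C8-H8 distance of 1.47 Å, against a C8-H8 distance of 1.12 Å at the reactant end of the path.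

The heavy-atom contact comes next. The calculation finds a C8-N4 distance of 1.98 Å at the transition state, and the path ends with a C8-N4 distance of 1.41 Å at the product end of the path. On that distance, the blind forecast of 1.75 Å for C8-N4 at the transition state came out 0.23 Å too short.

The motion at the saddle point is worth writing down too. The structure has a single imaginary frequency of 1347i cm-1. Within that mode, C5-H8 makes up 48% of the stretching of the three forming and breaking bonds in the imaginary mode, C8-H8 makes up 48% of the stretching of the three forming and breaking bonds in the imaginary mode, and C8-N4 makes up 4% of the stretching of the three forming and breaking bonds in the imaginary mode.

How far along are the bonds? A definition for my own later reading: by bond order is meant the Wiberg bond order in the IAO basis, by charge the IAO charge, at B3LYP-D3(BJ)/def2-SVP. For the hydrogen's new bond, C5-H8 has covered 46% of the way to its product bond order at the transition state; for its old one, C8-H8 has covered 61% of the way to its product bond order. For the carbon-nitrogen contact, C8-N4 has covered 34% of the way to its product bond order. Averaged, the three forming and breaking bonds have made 47% of their change in bond order on average. Where the saddle point lies is then settled: the blind forecast that the transition state would be central holds: this is a central transition state.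

Finally the energy. The convention is this: barriers are counted from the complex of the two partners; unless something else is named they are given in electronic energy, in the gas phase, at ωB97M-V/def2-TZVP//B3LYP-D3(BJ)/def2-SVP. Deforming the two molecules has a price, and the electronic distortion energy of partner B at B3LYP-D3(BJ)/def2-SVP in the gas phase, 14.8 kcal/mol, is smaller than that of partner A, 33.9 kcal/mol. Counted from free reactants, there is a 66.6 kcal/mol barrier in electronic energy above the separated molecules at B3LYP-D3(BJ)/def2-SVP in the gas phase. The end points of the path are linked by a reaction energy of -5.5 kcal/mol in electronic energy between the minima at the two ends of the path at ωB97M-V/def2-TZVP//B3LYP-D3(BJ)/def2-SVP in the gas phase. The number to remember for this step is a 79.2 kcal/mol barrier in electronic energy above the complex of the two partners at ωB97M-V/def2-TZVP//B3LYP-D3(BJ)/def2-SVP in the gas phase. The blind forecast of 45.0 kcal/mol for the barrier in electronic energy above the complex of the two partners at ωB97M-V/def2-TZVP//B3LYP-D3(BJ)/def2-SVP in the gas phase came out 34.2 kcal/mol too low.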